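`C[C:8]1(C)[C:4](=O)[O:2][C@@H:3]1c1ccccc1Cl`

Two methyl groups sit on C8, and an ortho-chlorophenyl ring and one hydrogen sit on C3, in this reaction as drawn: `C[C:8]1(C)[C:4](=O)[O:2][C@@H:3]1c1ccccc1Cl>>C[C:8](C)=[CH:3]c1ccccc1Cl.O=[C:4]=[O:2]`. As drawn, from left to right, this step is a loss of carbon dioxide from a beta-lactone ([2+2] cycloreversion to an alkene). The reactant, `C[C:8]1(C)[C:4](=O)[O:2][C@@H:3]1c1ccccc1Cl`, holds a ring of four atoms: C8 is joined to C4, C4 to O2, O2 to C3, and C3 back to C8. C4 is the carbonyl carbon of the lactone, with a doubly bonded oxygen outside the ring, and O2 is the ring oxygen singly bonded to it. C8 carries no hydrogen: its four bonds go to the two methyl carbons, to C4 and to C3. C3 is the one stereocentre in the molecule and stands between O2 and C8 in the ring. The chlorine is on the benzene ring carbon adjacent to the one attached to C3. Two ring bonds break, C8-C4 and C3-O2, and they lie opposite each other in the ring. The other two ring bonds stay, and each gains a second bond: C8-C3 rises to a double bond, and O2-C4 rises to a double bond. The ring thus comes apart into two fragments. One is the alkene `C[C:8](C)=[CH:3]c1ccccc1Cl`, with the two methyl groups on C8 and the hydrogen and the chlorophenyl ring on C3, where the stereocentre is gone. The other is `O=[C:4]=[O:2]`, in which C4 bears only its two doubly bonded oxygens. Barriers from the reactant at its lowest located minimum, in electronic energy, in the gas phase, on geometries optimised at B3LYP-D3(BJ)/def2-SVP. From B3LYP/def2-SVP to B3LYP-D3(BJ)/def2-SVP this step's barrier goes from 40.1 kcal/mol to 40.3 kcal/mol: by +0.2 kcal/mol. The 167 steps of its class computed alike show -0.8 kcal/mol in the median for that change, eight of ten between -1.3 kcal/mol and -0.5 kcal/mol: this step lies over the upper end of that span. A next step of this class computed alike: its barrier at B3LYP/def2-SVP plus the class's median, give or take 0.5 kcal/mol, is what to expect at B3LYP-D3(BJ)/def2-SVP: it held in eight of ten or more of these steps. For this step the sum did not come within the allowance: 39.3 kcal/mol, 1.0 kcal/mol from its barrier at B3LYP-D3(BJ)/def2-SVP; without the median added the miss is 0.2 kcal/mol; this step is itself among the 167 steps counted.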